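Look first at what all four paths share. You start from the same two molecules, the diene `C[C:6]([CH:3]=[CH2:2])=[CH2:4]` and the dienophile `FC(F)[CH:5]=[O:8]`. C5 carries the difluoromethyl group and C6 carries the methyl group. C2 is bonded to C3 and C4 is bonded to C6, and these two methylene ends are where the diene takes on its partner. Every path closes a six-membered ring with one oxygen atom in it. In each of them C3-C2 and C4-C6 drop to a single bond, C5-O8 drops to a single bond, and C6-C3 rises to a double bond.

Where, then, is the fork? It lies in which end meets which. One way is drawn here: `C[C:6]([CH:3]=[CH2:2])=[CH2:4].FC(F)[CH:5]=[O:8]>>C[C:6]1=[CH:3][CH2:2][O:8][C@H:5](C(F)F)[CH2:4]1`. C4-C5 forms and C2-O8 forms, and this orientation goes by the name meta. The other way is this: `C[C:6]([CH:3]=[CH2:2])=[CH2:4].FC(F)[CH:5]=[O:8]>>C[C:6]1=[CH:3][CH2:2][C@H:5](C(F)F)[O:8][CH2:4]1`. Now C2-C5 forms and C4-O8 forms, and the name is para. Each orientation comes in an exo and an endo form, and in all four the reacting atoms form a ring of six atoms at the transition state. That gives you four paths and three questions. How high is each barrier? Which of the two new bonds has come further? And does the split between meta and para count for the barrier, or the split between exo and endo?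

One term before we go on: by bond order is meant the Wiberg bond order in the IAO basis, at B3LYP-D3(BJ)/def2-SVP.

Take the exo meta path. The forming bonds measure 2.04 Å for C4-C5 and 2.14 Å for C2-O8 at the transition state of the exo meta path. How far have they come? C4-C5 stands at 46% of its change in bond order, and C2-O8 stands at 30% of its change in bond order. Now we need energies. Unless something else is named, an energy here is an electronic energy at ωB97M-V/def2-TZVP on geometries from B3LYP-D3(BJ)/def2-SVP in the gas phase and a barrier is counted from the separated molecules. This path has an 18.9 kcal/mol barrier in electronic energy above the separated molecules at ωB97M-V/def2-TZVP//B3LYP-D3(BJ)/def2-SVP in the gas phase on the exo meta path.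

Turn to the endo para path, where C2-C5 and C4-O8 form. The forming bonds measure 1.99 Å for C2-C5 and 2.14 Å for C4-O8 at the transition state of the endo para path. C2-C5 stands at 48% of its change in bond order, and C4-O8 stands at 31% of its change in bond order. This path has a 19.7 kcal/mol barrier in electronic energy above the separated molecules at ωB97M-V/def2-TZVP//B3LYP-D3(BJ)/def2-SVP in the gas phase on the endo para path.

The exo para path forms the same pair of bonds. Here you read 2.06 Å for C2-C5 and 2.08 Å for C4-O8 at the transition state of the exo para path. C2-C5 stands at 45% of its change in bond order, and C4-O8 stands at 33% of its change in bond order. This path comes to a 21.3 kcal/mol barrier in electronic energy above the separated molecules at ωB97M-V/def2-TZVP//B3LYP-D3(BJ)/def2-SVP in the gas phase on the exo para path.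

That leaves the endo meta path, which forms C4-C5 and C2-O8. The forming bonds measure 2.01 Å for C4-C5 and 2.16 Å for C2-O8 at the transition state of the endo meta path. C4-C5 stands at 47% of its change in bond order, and C2-O8 stands at 29% of its change in bond order. This path shows an 18.1 kcal/mol barrier in electronic energy above the separated molecules at ωB97M-V/def2-TZVP//B3LYP-D3(BJ)/def2-SVP in the gas phase on the endo meta path.

What do the two meta paths show side by side? The barrier in electronic energy above the separated molecules at ωB97M-V/def2-TZVP//B3LYP-D3(BJ)/def2-SVP in the gas phase of the exo meta path and that of the endo meta path lie 0.8 kcal/mol apart, which counts as about the same. The endo meta path and the exo meta path lie too close to name a winner.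

What of the endo para path beside them? From the endo meta path to the endo para path the barrier in electronic energy above the separated molecules at ωB97M-V/def2-TZVP//B3LYP-D3(BJ)/def2-SVP in the gas phase goes up by 1.6 kcal/mol, from 18.1 kcal/mol to 19.7 kcal/mol. The barrier in electronic energy above the separated molecules at ωB97M-V/def2-TZVP//B3LYP-D3(BJ)/def2-SVP in the gas phase on the exo meta path, 18.9 kcal/mol, and that on the endo para path, 19.7 kcal/mol, are about the same. And the exo para path? The highest barrier in electronic energy above the separated molecules at ωB97M-V/def2-TZVP//B3LYP-D3(BJ)/def2-SVP in the gas phase in the series is 21.3 kcal/mol, on the exo para path. Across the four paths the calculation finds a range of 3.2 kcal/mol between the lowest and the highest value of the barrier in electronic energy above the separated molecules at ωB97M-V/def2-TZVP//B3LYP-D3(BJ)/def2-SVP in the gas phase in the series.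

Where on the way do these transition states stand? The transition state is early in all four paths. Back to the new bonds, then. At the transition state of the exo meta path, C2-O8 is less advanced than C4-C5. C2-C5 is further along than C4-O8 at the transition state of the endo para path, and C4-C5 is further along than C2-O8 at the transition state of the endo meta path.

And where do the paths end up? In rising order of the reaction energy in electronic energy between the separate, relaxed molecules of the two sides at ωB97M-V/def2-TZVP//B3LYP-D3(BJ)/def2-SVP in the gas phase: the endo meta path, -34.6 kcal/mol, and the exo meta path, -34.6 kcal/mol, and the endo para path, -34.4 kcal/mol, and the exo para path, -34.4 kcal/mol, about the same.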